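Two new bonds have to be made in `C/[N+:8]([O-:7])=[N:9]/c1ccccc1.[CH2:5]=[CH2:1]>>C[N:8]1[O:7][CH2:1][CH2:5][N:9]1c1ccccc1`: N9-C5 forms and O7-C1 forms, and no bond is broken as drawn. The two carbon atoms come from ethene, `[CH2:5]=[CH2:1]`, whose C5-C1 drops to a single bond. The other partner, `C/[N+:8]([O-:7])=[N:9]/c1ccccc1`, contributes a chain of three atoms, O7, N8 and N9. Its N9-N8 drops to a single bond. As drawn, N8 carries a formal positive charge, the methyl group, the oxygen O7 with its formal negative charge, and the double bond to N9. N9 carries the phenyl group and is bonded to N8 and to that ring alone. O7 is a terminal atom, bonded to N8 and to nothing else. The two ends of the chain are therefore O7 and N9, and each of them gains one carbon of ethene: in the product O7 is bonded to C1 and N9 to C5. Going round the new ring in `C[N:8]1[O:7][CH2:1][CH2:5][N:9]1c1ccccc1`, the atoms run N8, O7, C1, C5, N9 and back to N8, so the ring as drawn has five members, three heteroatoms in a row and two methylene carbons. The product carries no formal charges. N8 has three single bonds, to the methyl carbon, to O7 and to N9. N9 also has three single bonds, to N8, to C5 and to the phenyl ring. O7 has two single bonds, to N8 and to C1. C1 and C5 each hold two hydrogens, the neighbouring ring carbon and one heteroatom. The methyl and phenyl groups are substituents on the ring, and none of their own bonds changes. At the saddle point the reacting atoms form a ring of five atoms. How high is the barrier to this step? Energies are electronic, at B3LYP-D3(BJ)/def2-SVP; the barrier is counted from the complex of the two partners; each number in a solvent rests on single points at the gas-phase geometries and is set against the gas phase; 0.5 kcal/mol or less counts as about the same. The calculation gives the step a barrier of 25.6 kcal/mol in the gas phase. For acetonitrile, the conductor-like model raises the barrier by 0.6 kcal/mol; SMD lowers it by 0.1 kcal/mol: the second counts as about the same as in the gas phase. For toluene, the conductor-like model raises the barrier by 0.3 kcal/mol; SMD lowers it by 0.1 kcal/mol: both count as about the same as in the gas phase. In the conductor-like model the barrier comes out about the same in acetonitrile and in toluene: 0.3 kcal/mol apart. By charge is meant the IAO charge. The labelled atoms are O7, N8 and N9 of the three-atom chain and C1 and C5 of ethene, and at them N9-C5 and O7-C1 form and N9-N8 and C5-C1 drop to single bonds. The labelled atoms bear 0.37 e less charge, whatever its sign, at the transition state than at the reactant end of the path. Of every 100 steps computed alike whose labelled atoms bear over 0.10 e less charge, signs aside, at the transition state, acetonitrile in the conductor-like model lowers the barrier in 31, leaves it about the same in 35 and raises it in 34: this step is one of the 34 with the higher barrier; in SMD acetonitrile leaves this step's barrier about the same.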